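First thought on seeing `CC(C)(C)[N:3]=[N+:5]=[N-:2].C[C:9](C=O)=[CH2:8]>>CC(C)(C)[N:3]1[N:5]=[N:2][C@:9](C)(C=O)[CH2:8]1`: the forecaster reasoned, mistakenly on both counts, that the terminal nitrogen N2 would be the more nucleophilic end of the chain and that the alkene carbon bearing the aldehyde would be the more electrophilic one; those roles belong to the substituted nitrogen N3 and the β carbon C8.

As drawn, from left to right, this step is a 1,3-dipolar cycloaddition of an azide to an alkene.

Partner A is `CC(C)(C)[N:3]=[N+:5]=[N-:2]`, which bears N2, N3 and N5, and partner B is `[CH2:8]=[C:9](C)C=O`, which bears C8 and C9.

Reading the atoms for myself: the nitrogen chain runs N3, N5, N2, with the formal plus on N5 and the formal minus on N2, and N3 carries the tert-butyl group. C8 is the methylene end of the alkene. C9 carries the methyl group and the aldehyde. Two bonds form, N3-C8 and N2-C9, and they close a five-membered ring of N3, N5, N2, C9 and C8. N3-N5 drops to a single bond, C8-C9 drops to a single bond, and N5-N2 is drawn double on both sides. In the product C9 carries four different groups: the methyl group, the aldehyde, N2 and C8. The formal charges are gone from the drawn ring.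

Back to the forecast. The forecaster expected N2-C9 to be the shorter forming bond at the transition state and N3-C8 the longer one. The tert-butyl group on N3 was thought to push that end back, and that push would widen the gap between the two bonds. Both forming bonds should still be stretched beyond their final lengths, which would place the transition state early. For the barrier, the forecaster reasoned that the entropy lost in bringing two molecules together would come on top of the enthalpic barrier.

Now the calculation, geometry ahead of energy. The transition state on this path is s-cis: the carbonyl oxygen stands on the same side of its bond to C9 as the double bond C8-C9. How stretched are the forming bonds at that point? The optimised structure has N3-C8 at 2.02 Å at the transition state; the forecast of 2.32 Å for N3-C8 came out 0.30 Å too long. The other forming bond is N2-C9 at 2.28 Å, and the forecast of 2.12 Å for N2-C9 came out 0.16 Å too short. N2-C9 at the transition state, 2.28 Å, is longer than N3-C8, 2.02 Å. For scale, the finished ring has N3-C8 at 1.47 Å at the product end of the path and N2-C9 at 1.50 Å.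

How much bonding is there at the saddle point? The bond orders are of Wiberg's kind, in the IAO basis and the charges are IAO charges, at B3LYP-D3(BJ)/def2-SVP. The two forming bonds show N3-C8 with a bond order of 0.42 at the transition state and N2-C9 with a bond order of 0.28. The bonds already present in the partners show N3-N5 with a bond order of 1.42, C8-C9 with a bond order of 1.44 and N5-N2 with a bond order of 2.13. N3-C8 has covered 43% of the way to its product bond order, and N2-C9 has covered 29% of the way to its product bond order. The two forming bonds have made 36% of their change in bond order on average, and the blind forecast that the transition state would be early holds: this is an early transition state. Along the path the bonds change in one stage.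

Next, the charge between the partners. Partner A has given up 0.07 e of charge at the transition state, and partner B has taken up 0.07 e of charge at the transition state.

Energies from here on. Unless the sentence names something else, read every energy as free energy (low modes after Grimme, 1 M) at PBE0-D3(BJ)/def2-TZVP on geometries from B3LYP-D3(BJ)/def2-SVP in the gas phase and every barrier as measured from the separated molecules. On the orbital side, the gap from the HOMO of partner B to the LUMO of partner A at B3LYP-D3(BJ)/def2-SVP, 6.4 eV, is larger than the gap from the HOMO of partner A to the LUMO of partner B at B3LYP-D3(BJ)/def2-SVP, 5.1 eV.

What does it cost to bend each partner into its transition-state shape? The electronic distortion energy of partner B at B3LYP-D3(BJ)/def2-SVP in the gas phase, 11.0 kcal/mol, is smaller than that of partner A, 19.7 kcal/mol. Set against that cost stands an electronic interaction energy of -19.0 kcal/mol between the two distorted partners at the transition state at B3LYP-D3(BJ)/def2-SVP in the gas phase. Over the whole step, from the separate molecules to the ring, the calculation gives a reaction energy of -9.3 kcal/mol between the separate, relaxed molecules of the two sides, in free energy (low modes after Grimme, 1 M) at PBE0-D3(BJ)/def2-TZVP//B3LYP-D3(BJ)/def2-SVP in the gas phase.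

How high is the climb? Electronic energy alone gives a barrier of 11.6 kcal/mol above the separated molecules, in electronic energy at B3LYP-D3(BJ)/def2-SVP in the gas phase. In free energy the climb comes out as a barrier of 28.3 kcal/mol above the separated molecules, in free energy (low modes after Grimme, 1 M) at PBE0-D3(BJ)/def2-TZVP//B3LYP-D3(BJ)/def2-SVP in the gas phase. The blind forecast of 28.0 kcal/mol for the barrier in free energy (low modes after Grimme, 1 M) above the separated molecules at PBE0-D3(BJ)/def2-TZVP//B3LYP-D3(BJ)/def2-SVP in the gas phase came out 0.3 kcal/mol too low, which counts as a hit.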